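What does the drawing itself show? `CC(C)(C1CC1)[C:2]#[CH:7].C[B:5](Cl)[Cl:9]>>CC(C)(C1CC1)/[C:2](=[CH:7]/[B:5](C)Cl)[Cl:9]`. Partner A is `[CH:7]#[C:2]C(C)(C)C1CC1`, which bears C2 and C7, and partner B is `C[B:5](Cl)[Cl:9]`, which bears B5 and Cl9. C7 carries one hydrogen and its triple bond to C2. C2 carries a carbon that holds two methyl groups and a cyclopropyl group. B5 carries a methyl group and two chlorines, and Cl9 is the one that moves. As drawn, from left to right, this step is a haloboration of an alkyne, boron and the halogen adding to one side over four centres. Two bonds form, C7-B5 and C2-Cl9, and one breaks, B5-Cl9. Between C7 and C2, the left side of the drawing has a triple bond and the right side a double bond.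

The drawing leaves several matters open. How long are these three bonds at the saddle point? Has boron taken hold of C7 by the time chlorine reaches C2? How high is the climb, and where does the step end? The charges are IAO charges and the bond orders are of Wiberg's kind, in the IAO basis, at B3LYP-D3(BJ)/def2-SVP.

Take the geometry as the starting point. The saddle point has a single imaginary frequency of 196i cm-1 and lengths of 1.67 Å for C7-B5 and 2.54 Å for C2-Cl9 and 1.99 Å for B5-Cl9 at the transition state. Bare lengths need a scale, and the ends of the path provide one: B5-Cl9 measuring 1.77 Å at the reactant end of the path, with C7-B5 measuring 1.55 Å at the product end of the path and C2-Cl9 measuring 1.77 Å. How far has each bond come, then? C7-B5 stands at 68% of its change in bond order at the transition state; C2-Cl9 stands at 19% of its change in bond order; B5-Cl9 stands at 37% of its change in bond order. A sceptic wants the comparison stated outright: at the transition state, C2-Cl9 is less advanced than C7-B5, and at the transition state, B5-Cl9 is less advanced than C7-B5. Where between the two ends does this point lie? On average the three forming and breaking bonds stand at 41% of their change in bond order at the transition state, and the saddle point is central.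

What moves as the system crosses the saddle point? Of the stretching of the three forming and breaking bonds in the imaginary mode, C2-Cl9 makes up 80%, and of the stretching of the three forming and breaking bonds in the imaginary mode, B5-Cl9 makes up 14%.

Is this a transfer of charge as well as of atoms, and which partner gives? Partner A has given up 0.39 e of charge at the transition state, and partner B has taken up 0.39 e of charge at the transition state. Which atoms show it? C2 has a charge of -0.02 e on C2 at the reactant end of the path and a charge of 0.22 e on C2 at the transition state. Cl9 has a charge of -0.07 e on Cl9 at the reactant end of the path and a charge of -0.24 e on Cl9 at the transition state.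

Only now do energies come in. The setting, unless another is named: electronic energy with zero-point energy, ωB97M-V/def2-TZVP//B3LYP-D3(BJ)/def2-SVP, the gas phase, with a barrier measured from the complex of the two partners. How high is the climb? The calculation gives a barrier that comes to 15.2 kcal/mol in electronic energy with zero-point energy above the complex of the two partners at ωB97M-V/def2-TZVP//B3LYP-D3(BJ)/def2-SVP in the gas phase. What does bending each partner into shape cost? The electronic distortion energy of partner B at B3LYP-D3(BJ)/def2-SVP in the gas phase, 30.5 kcal/mol, is larger than that of partner A, 21.9 kcal/mol. What comes back once the bent partners interact? The 21.9 kcal/mol of electronic energy to distort partner A, the 30.5 kcal/mol of electronic energy to distort partner B and the electronic interaction energy of -44.4 kcal/mol between them add up to the barrier of 8.0 kcal/mol in electronic energy above the separated molecules at B3LYP-D3(BJ)/def2-SVP in the gas phase. And where does the step end? Its two ends lie apart by a -10.4 kcal/mol reaction energy in electronic energy with zero-point energy between the minima at the two ends of the path at ωB97M-V/def2-TZVP//B3LYP-D3(BJ)/def2-SVP in the gas phase.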